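`C[CH:9](O[C:3](N)=[O:2])[C:1](N)=O>>C[CH:9]1O[C:3]1(N)[O:2][C:1](N)=O` is the step as drawn: C9-C3 and C1-O2 have to be made, C9-C1 has to be broken, and C3-O2 drops to a single bond. A class here gathers steps in which the same bonds change; in this step a carbon-carbon bond forms, a carbon-oxygen bond forms, a carbon-carbon bond breaks and a carbon-oxygen double bond becomes a single bond; its fellow members are steps that start from one molecule, from two public data sets, recomputed here. The class takes in which changing bonds share an atom and leaves out all else in a structure; in size the members go up to 10 non-hydrogen atoms. The reactant is an open chain with a carbamate at one end and a primary amide at the other. C9 is a secondary carbon that carries a methyl group, a hydrogen, the amide carbon C1 and the ester oxygen of the carbamate. The carbamate carbon C3 holds that ester oxygen, an amino group and the carbonyl oxygen O2. C1 holds an amino group and its own carbonyl oxygen. C9 and C3 stand on either side of the ester oxygen, and C1 and O2 are the two ends of a five-atom chain that runs through C9, the ester oxygen and C3. At the saddle point C9, C3, O2 and C1 form a ring of four atoms. The product is an oxirane, with a new three-membered ring of C9, C3 and the former ester oxygen. In this ring C9 bears the methyl group and a hydrogen, and C3 bears the amino group and O2. O2 now links C3 to C1, which completes a new carbamate group on the ring. Geometries from B3LYP-D3(BJ)/def2-SVP; on them electronic energies in the gas phase, barriers from the minimum at the reactant end of the path. This step's barrier reads 94.4 kcal/mol at M06-2X/def2-TZVP and 92.9 kcal/mol at ωB97M-V/def2-TZVP, a move by -1.5 kcal/mol. Over 119 steps of the class, computed alike, that change has a median of +0.6 kcal/mol; its middle eight tenths run from -1.3 kcal/mol to +2.0 kcal/mol: this step lies under the lower end of that span. The class moves by +0.6 kcal/mol in the median, by less than its allowance; on a single step the median may help or not; what carries over to a next step computed alike is the barrier at M06-2X/def2-TZVP plus the class's median, with an allowance of 1.9 kcal/mol, as an estimate of the barrier at ωB97M-V/def2-TZVP: eight of ten or more of the counted steps lay inside. This step's own barriers, 94.4 kcal/mol at M06-2X/def2-TZVP and 92.9 kcal/mol at ωB97M-V/def2-TZVP, differ by 1.5 kcal/mol; once the median is added the distance is 2.1 kcal/mol (the sum: 95.0 kcal/mol): outside the allowance; on this step the median added makes the miss larger, not smaller. This step is itself among the 119 steps counted.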